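Notes to self on one aldehyde pair. As drawn, the dimethoxymethyl reaction is `C[C:9](=[CH2:1])[C:2](F)=[CH2:6].COC(OC)[CH:8]=[O:5]>>COC(OC)[C@H:8]1[CH2:1][C:9](C)=[C:2](F)[CH2:6][O:5]1`. The diene `[CH2:1]=[C:9](C)[C:2](=[CH2:6])F` has two methylene ends, C1 and C6, with the methyl on C9 and the fluorine on C2. The dimethoxymethyl partner is `COC([CH:8]=[O:5])OC`, and the acetoxymethyl partner is `CC(=O)OC[CH:8]=[O:5]`. The one change is the group on C8, the aldehyde carbon, an atom that takes on a new bond here. Two bonds form: C1-C8 and C6-O5. The dimethoxymethyl product is `COC(OC)[C@H:8]1[CH2:1][C:9](C)=[C:2](F)[CH2:6][O:5]1`, a six-membered ring containing O5. Along the way C9-C2 rises to a double bond, C1-C9 and C2-C6 drop to single bonds, and C8-O5 drops to a single bond.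

The forecaster reasoned that the aldehyde would be the electron acceptor. It expected that whatever lowers the energy of the carbonyl's empty orbital would lower the barrier. The forecaster argued that two methoxy oxygens would pull hard on the carbon beside the carbonyl. The forecaster thought the ester oxygen would pull less, because the acyl group would share its lone pairs, but that reason is mistaken: such sharing makes an ester oxygen pull harder than a single methoxy oxygen does. The branched carbon of the dimethoxymethyl group was expected to erode some of that gain. The forecaster reasoned that attractive contact between the methoxy groups and the diene would offset part of that loss. The forecaster concluded that the dimethoxymethyl member would have the lower barrier, and it guessed a definite size for the gap.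

Energies now: the setting, unless another is named: electronic energy, ωB97M-V/def2-TZVP//B3LYP-D3(BJ)/def2-SVP, the gas phase, with a barrier measured from the separated molecules. The direction of the effect: the blind forecast that the dimethoxymethyl member would have the lower barrier holds: the barrier in electronic energy above the separated molecules at ωB97M-V/def2-TZVP//B3LYP-D3(BJ)/def2-SVP in the gas phase for the dimethoxymethyl member, 22.6 kcal/mol, is lower than that for the acetoxymethyl member, 26.9 kcal/mol. The blind forecast of 1.5 kcal/mol for the gap by which the dimethoxymethyl member would lie below the other, both barriers taken in electronic energy above the separated molecules at ωB97M-V/def2-TZVP//B3LYP-D3(BJ)/def2-SVP in the gas phase, came out 2.8 kcal/mol too small. In the calculation, the barrier in electronic energy above the separated molecules at ωB97M-V/def2-TZVP//B3LYP-D3(BJ)/def2-SVP in the gas phase of the dimethoxymethyl member lies 4.3 kcal/mol below that of the acetoxymethyl member. Beside that stands a second pair of barriers: the barrier in electronic energy above the separated molecules at B3LYP-D3(BJ)/def2-SVP in the gas phase for the acetoxymethyl member, 19.7 kcal/mol, is higher than that for the dimethoxymethyl member, 15.9 kcal/mol.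

Then each transition state, one bond at a time. By bond order is meant the Wiberg bond order in the IAO basis, by charge the IAO charge, at B3LYP-D3(BJ)/def2-SVP. The varied group stands on C8. The bond to look at next is C1-C8. In the optimised structures, C1-C8 at the transition state of the dimethoxymethyl member, 1.93 Å, is shorter than that bond at the transition state of the acetoxymethyl member, 2.00 Å. Then C6-O5, the bond that closes the ring: C6-O5 at the transition state of the acetoxymethyl member, 2.09 Å, is shorter than that bond at the transition state of the dimethoxymethyl member, 2.17 Å. Within each member, at the transition state of the dimethoxymethyl member, C6-O5 is less advanced than C1-C8, and at the transition state of the acetoxymethyl member, C1-C8 is further along than C6-O5. Along the path, the transition state is central in both members. On the oxygen, the dimethoxymethyl member shows -0.48 e on O5 at the transition state of the dimethoxymethyl member, and the acetoxymethyl member shows -0.46 e on O5 at the transition state of the acetoxymethyl member. On the carbons, the two members are about the same in the charge on C1, the charge on C6 and the charge on C8, all at the transition state. At the far end of the step, with the ring closed, the reaction energy in electronic energy between the separate, relaxed molecules of the two sides at ωB97M-V/def2-TZVP//B3LYP-D3(BJ)/def2-SVP in the gas phase for the acetoxymethyl member, -27.2 kcal/mol, is higher than that for the dimethoxymethyl member, -30.4 kcal/mol.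

Does the C1-C8 distance at the transition state go along with the barrier here?

In this pair the lower barrier in electronic energy above the separated molecules at ωB97M-V/def2-TZVP//B3LYP-D3(BJ)/def2-SVP in the gas phase goes with the shorter C1-C8 distance at the transition state.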